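At the reactant end of the path the molecule is an open chain attached to a benzene ring, and that benzene ring is the only ring in it. The step as drawn is `COC(=O)c1ccc([C:4]#[N+:5][CH-:2]/[CH:7]=[CH:3]/C)cc1>>COC(=O)c1ccc([C:4]2=[N:5][CH:2]=[CH:7][C@H:3]2C)cc1`.

On the left, C4 carries the benzene ring, and the methyl ester group stands para to it on that ring. C4 is triple-bonded to N5, which bears a formal positive charge. N5 is joined to C2, which bears a formal negative charge and one hydrogen. C2 is singly bonded to C7, C7 is doubly bonded to C3, and C3 carries the methyl group. The step drawn here, read from left to right, is a 1,5-electrocyclisation of a C-vinyl nitrile ylide.

On the right, one new bond stands in the drawing: C4-C3 forms, and the chain of C4, N5, C2, C7 and C3 closes to a five-membered ring. N5 then sits between C4 and C2 in the ring, and C7 between C2 and C3. C2-C7 rises to a double bond and C7-C3 drops to a single bond. Between C4 and N5 the right side has a double bond, where the left side has a triple bond. Both formal charges are gone, and C3 has become a stereocentre bearing one hydrogen and the methyl group. The ester group and the benzene ring stay as drawn on both sides.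

The setting, unless another is named: electronic energy, B3LYP-D3(BJ)/def2-SVP, the gas phase, with a barrier measured from the minimum at the reactant end of the path. By bond order is meant the Wiberg bond order in the IAO basis, by charge the IAO charge. The atoms to look at are C4 and C3, the two ends of the new bond. Once 2% of the stretch of the path in which the bonds change lies behind, the electronic energy at B3LYP-D3(BJ)/def2-SVP in the gas phase has come to 8.6 kcal/mol above the minimum at the reactant end of the path; C4-C3 measures 2.76 Å (bond order 0.13).

Where does the transition state lie? The transition state comes at 33% of the stretch of the path in which the bonds change. The path has a single stage.

How high is the barrier at that saddle point? The calculation finds a barrier of 11.4 kcal/mol in electronic energy above the minimum at the reactant end of the path at B3LYP-D3(BJ)/def2-SVP in the gas phase. Beside it stands a barrier of 8.8 kcal/mol in electronic energy above the minimum at the reactant end of the path at ωB97M-V/def2-TZVP//B3LYP-D3(BJ)/def2-SVP in the gas phase.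

How far has C4-C3 come at the saddle point? At the transition state the forming bond stands at 25% of its change in bond order; under 40% counts as early and over 60% as late, so it is early; the per cent of the stretch measures something else, the place on the way.

At what place on the path has C4-C3 reached half of its change? C4-C3 reaches half of its change at 50% of the stretch of the path in which the bonds change.

Then C4 and C3 are again the atoms to look at. Once 73% of the stretch of the path in which the bonds change lies behind, the electronic energy at B3LYP-D3(BJ)/def2-SVP in the gas phase has come to 2.2 kcal/mol below the minimum at the reactant end of the path; C4-C3 measures 1.93 Å (bond order 0.78).

From the point at 73% of that stretch the energy has 38.2 kcal/mol yet to fall to the minimum at the product end of the path. The step has a reaction energy of -40.4 kcal/mol in electronic energy between the minima at the two ends of the path at B3LYP-D3(BJ)/def2-SVP in the gas phase. With the geometries unchanged, a better level, ωB97M-V/def2-TZVP, gives this step a reaction energy of -49.5 kcal/mol.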